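Question: for the rearrangement `C=C(O)[C:9]1([CH:5]=[O:7])[N:6]=[CH:4]1>>C=C(O)[c:9]1[n:6][cH:4][o:7][cH:5]1`, what would one forecast from the structures alone for the barrier, for the lengths of the two changing bonds at the transition state and for the position of that transition state, and what does the calculation give?

On seeing the structures, the forecaster thought of a ring expansion. The reactant `C=C(O)[C:9]1([CH:5]=[O:7])[CH:4]=[N:6]1` holds a three-membered ring of C9, N6 and C4. C9 carries a formyl group, made of C5 and O7, and an enol group. The product `C=C(O)[c:9]1[cH:5][o:7][cH:4][n:6]1` holds a five-membered ring in which O7 sits between C4 and C5. Within the small ring C9-C4 breaks. Between the formyl oxygen and the former imine carbon C4-O7 forms. The enol group is attached to C9 on both sides of the arrow.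

The forecaster pictured the small ring unravelling while the carbonyl oxygen would close onto C4 in the same motion. It reasoned that C4 would become electrophilic only once the carbon-carbon bond of the ring was largely cleaved (a mistaken premise, as this imine carbon is already electrophilic in the intact ring), so that this bond should be stretched substantially at the saddle point. The forecaster argued that the oxygen would still be distant from C4 there, since the five-membered arrangement would only be starting to take shape. For the energy, the forecaster assumed two driving forces: the opening of the small ring and the delocalised bonding of the new heterocycle. It reasoned that cleaving a carbon-carbon single bond should cost energy before the new bond to oxygen could repay it, so that the barrier would be moderate. On the position of the saddle point, the forecaster thought that the release of energy would pull it toward the reactant side while the required stretching would push it back, and it concluded that the transition state should be central.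

Now the calculation, starting with geometry. The breaking bond begins with C9-C4 at 1.47 Å at the reactant end of the path, and the optimised saddle point has C9-C4 at 1.99 Å at the transition state. The forecast of 2.05 Å for C9-C4 is 0.06 Å longer than the calculated value and counts as a hit. The other bond is found with C4-O7 at 2.32 Å, on its way to C4-O7 at 1.36 Å at the product end of the path. For this distance, the blind forecast of 2.20 Å for C4-O7 at the transition state is 0.12 Å shorter than the calculated value and counts as a hit.

The height of the saddle point comes next, and a convention is needed for it: the level is ωB97M-V/def2-TZVP//B3LYP-D3(BJ)/def2-SVP in the gas phase and the energies are given in electronic energy, unless something else is named; a barrier is counted from the minimum at the reactant end of the path. The climb comes out as a barrier of 44.2 kcal/mol in electronic energy above the minimum at the reactant end of the path at ωB97M-V/def2-TZVP//B3LYP-D3(BJ)/def2-SVP in the gas phase. The blind forecast of 26.0 kcal/mol for the barrier in electronic energy above the minimum at the reactant end of the path at ωB97M-V/def2-TZVP//B3LYP-D3(BJ)/def2-SVP in the gas phase lies 18.2 kcal/mol under the calculated value. The whole step has a reaction energy of -42.8 kcal/mol in electronic energy between the minima at the two ends of the path at ωB97M-V/def2-TZVP//B3LYP-D3(BJ)/def2-SVP in the gas phase.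

The remaining question is how far the bonding has changed at the saddle point. A word on the quantities used: bond orders are Wiberg bond orders in the IAO basis and charges are IAO charges, at B3LYP-D3(BJ)/def2-SVP. The ring bond retains a bond order of 0.33 for C9-C4 at the transition state, and the contact to oxygen has reached a bond order of 0.17 for C4-O7. Expressed as progress, C9-C4 has made 65% of its change in bond order, and C4-O7 has made 14% of its change in bond order. As for the sequence, along the path C9-C4 changes before C4-O7, and the path runs in one stage. The formyl group shows a bond order of 1.60 for C5-O7 at the transition state and a bond order of 1.28 for C9-C5. The charges can be read in pairs. The oxygen goes from O7 with a charge of -0.38 e at the reactant end of the path to O7 with a charge of -0.46 e at the transition state. The carbon that it approaches goes from C4 with a charge of 0.06 e at the reactant end of the path to C4 with a charge of 0.16 e at the transition state. For the two bonds as a pair, on average the two forming and breaking bonds stand at 39% of their change in bond order. Regarding where the saddle point lies along the path, the blind forecast that the transition state would be central does not hold: the transition state is early.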